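The reaction `COc1cccc([C@@:1]2(C)[CH:8]=[CH:5][O:4]2)c1>>COc1cccc(/[C:1](C)=[CH:8]/[CH:5]=[O:4])c1` asks for one bond to be broken, O4-C1, and for three others to change their order: O4-C5, C8-C1 and C5-C8. Of these, O4-C5 rises to a double bond, C8-C1 rises to a double bond, and C5-C8 drops to a single bond. No new connection between atoms appears: every atom keeps its neighbours, apart from the pair O4 and C1, which part. The reactant holds a four-membered ring of three carbon atoms and one oxygen atom, with one carbon-carbon double bond inside it. C1 carries a methyl group and an aryl ring with a methoxy group in the meta position, and both substituents stay on C1 in the product. C8 and C5 each carry one hydrogen. Opening the ring at O4-C1 leaves an open chain of four heavy atoms, C1, C8, C5 and O4, with a double bond at each end. C5 becomes the carbon of an aldehyde group, with O4 as its oxygen. C1 has four neighbours in the reactant and three in the product, and it is a stereocentre only in the reactant.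

The step drawn here, read from left to right, is a four-electron ring opening of a 2H-oxete.

Several things stay open. Where along the stretch in which the bonds change does the transition state lie? How far has O4-C1 gone around that point? How high is the barrier, and how many stages does the path have?

What follows is electronic energy at B3LYP-D3(BJ)/def2-SVP in the gas phase wherever nothing else is named, with each barrier counted from the minimum at the reactant end of the path. By bond order is meant the Wiberg bond order in the IAO basis.

Along the path, the quantities to read are the length and the bond order of O4-C1. In the calculation, at 26% of the stretch of the path in which the bonds change the electronic energy at B3LYP-D3(BJ)/def2-SVP in the gas phase is 11.4 kcal/mol above the minimum at the reactant end of the path, with O4-C1 at 1.74 Å (bond order 0.74). The next place to look is the saddle point and the ring bond O4-C1 around it. Here the transition state comes at 65% of the stretch of the path in which the bonds change, and judged by how far the bond changes have come, the transition state is central. For the breaking bond itself, O4-C1 is half changed at 60% of the stretch of the path in which the bonds change. The height of the saddle point is the next quantity to read. The calculation has a 19.6 kcal/mol barrier in electronic energy above the minimum at the reactant end of the path at B3LYP-D3(BJ)/def2-SVP in the gas phase. Beside it stands a 24.2 kcal/mol barrier in electronic energy above the minimum at the reactant end of the path at ωB97M-V/def2-TZVP//B3LYP-D3(BJ)/def2-SVP in the gas phase. How many stages does the path pass through? The path has a single stage. The other side of the saddle point comes next, and O4-C1 is again the bond to read. There, at 75% of the stretch of the path in which the bonds change the electronic energy at B3LYP-D3(BJ)/def2-SVP in the gas phase is 18.7 kcal/mol above the minimum at the reactant end of the path, with O4-C1 at 2.14 Å (bond order 0.31). At 75% of that stretch the path is not yet at its end: the energy there lies 48.5 kcal/mol above the minimum at the product end of the path. The step has a reaction energy of -29.8 kcal/mol in electronic energy between the minima at the two ends of the path at B3LYP-D3(BJ)/def2-SVP in the gas phase.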